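`[CH2:6]=[N+:2]=[N-:1].O=[N+]([O-])/[CH:4]=[CH:3]/C1CC1`

The bonds that change lie in a ring of five reacting atoms: C6, N2 and N1 come from `[CH2:6]=[N+:2]=[N-:1]`, while C3 and C4 come from `O=[N+]([O-])/[CH:4]=[CH:3]/C1CC1`. In the first molecule the methylene carbon C6 is joined to the central nitrogen N2, which bears a formal positive charge, and N2 is joined to the terminal nitrogen N1, which bears a formal negative charge. In the second molecule C3 and C4 are the two carbons of the alkene; C3 carries the cyclopropyl group and C4 carries the nitro group. The product is `O=[N+]([O-])[C@@H:4]1[N:1]=[N:2][CH2:6][C@H:3]1C1CC1`, a ring of five atoms as drawn, with the nitro group and the cyclopropyl group on neighbouring carbons. Two bonds form. C6-C3 is a new bond between the methylene carbon and the alkene carbon that bears the cyclopropyl group. N1-C4 is a new bond between the terminal nitrogen and the alkene carbon that bears the nitro group. Within the two molecules, C6-N2 drops to a single bond and C3-C4 drops to a single bond.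

The drawn structures leave several things open. How high is the barrier? Where on the path does the transition state lie? Do the two new bonds change together or one after the other?

Two conventions are needed to follow the path. For the bonds, by bond order is meant the Wiberg bond order in the IAO basis. For the energies, unless something else is named, an energy here is an electronic energy at B3LYP-D3(BJ)/def2-SVP in the gas phase, and a barrier is counted from the complex of the two partners.

The path is followed from the reactant end, and the things to look at are the two distances across which the ring has to close. In the calculation, 2% into the stretch of the path in which the bonds change, the electronic energy at B3LYP-D3(BJ)/def2-SVP in the gas phase stands at 5.8 kcal/mol above the complex of the two partners; C6-C3 is 2.63 Å long (bond order 0.08), N1-C4 is 2.76 Å long (0.04).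

Next comes the question of the top of the profile. As for its place, the transition state comes at 37% of the stretch of the path in which the bonds change. The computed profile has a barrier in electronic energy above the complex of the two partners at B3LYP-D3(BJ)/def2-SVP in the gas phase that comes to 13.7 kcal/mol. A single-point energy on the same geometries yields a barrier in electronic energy above the complex of the two partners at ωB97M-V/def2-TZVP//B3LYP-D3(BJ)/def2-SVP in the gas phase that comes to 15.1 kcal/mol.

The two carbons of the alkene carry different groups, and the two ends of the three-atom partner are different elements. Which of the two new bonds has come further at the saddle point? According to the computed bond orders, at the transition state, C6-C3 is further along than N1-C4. Does this sequence persist over the whole stretch? Along the path N1-C4 lags behind C6-C3.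

What remains is the product end of the path, where the same two contacts and the energy are to be looked at again. There, 97% into the stretch of the path in which the bonds change, the electronic energy at B3LYP-D3(BJ)/def2-SVP in the gas phase stands at 17.1 kcal/mol below the complex of the two partners; C6-C3 is 1.56 Å long (bond order 0.96), N1-C4 is 1.67 Å long (0.85).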